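`c1n[cH:8][n:3][n:6][cH:9]1.C[Si](C)(C)C[C:4]#[CH:2]`

The bonds to be made are C9-C4 and C8-C2, and the bonds to be broken are C9-N6 and N3-C8, in the reaction `c1n[cH:8][n:3][n:6][cH:9]1.C[Si](C)(C)C[C:4]#[CH:2]>>C[Si](C)(C)C[c:4]1[cH:9]cn[cH:8][cH:2]1.[N:6]#[N:3]`. As drawn, from left to right, this step is a Diels-Alder reaction of a triazine or pyridazine with an alkyne in which dinitrogen leaves in the same kinetic step. From the saddle point the path followed at this level leads down to the aromatic ring and dinitrogen and passes the bicyclic adduct's geometry without stopping at a minimum.

What are the two molecules? The six-membered ring of `c1[cH:9][n:6][n:3][cH:8]n1` is a triazine with three ring nitrogens: N3 and N6 are neighbours, and a third nitrogen stands apart from them. The other partner, `C#CC[Si](C)(C)C`, is a terminal alkyne.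

What sits at the reacting atoms? In the triazine, C8 lies between N3 and the third nitrogen, C9 is bonded to N6, and each of these two carbons carries a hydrogen. In the alkyne, C2 carries a hydrogen, and C4 carries a methylene group that bears the trimethylsilyl group.

What is new in the product? C9-C4 and C8-C2 close a new six-membered ring with one nitrogen, the pyridine `C[Si](C)(C)C[c:4]1[cH:9]cn[cH:8][cH:2]1`, in which the nitrogen stands opposite C4. C4 now bears the methylene group in that ring, and C2, C8 and C9 each bear a hydrogen. N3 and N6 are bonded only to each other in `N#N`.

In this class two molecules meet at the saddle point; its barriers here are measured from the separated molecules, at B3LYP-D3(BJ)/def2-SVP, gas phase, on that level's own geometries and harmonic frequencies. At absolute zero the vibrations still hold energy, the zero-point energy; its change up to the saddle point corrects the electronic barrier. This step's barrier is 18.2 kcal/mol in electronic energy and 19.5 kcal/mol with zero-point energy: a correction of +1.3 kcal/mol. +0.7 kcal/mol is the median correction over 40 of the class's steps, and +0.4 kcal/mol to +1.1 kcal/mol holds four in five of them; the step told here lies over that range. An estimate for a further step of the class: its electronic barrier and 0.7 kcal/mol on top, give or take 0.4 kcal/mol; at least four counted steps in five bear that out. Here: 18.9 kcal/mol by the sum, 19.5 kcal/mol by the calculation: 0.6 kcal/mol apart, outside the margin.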